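`CC[C@@:4]1(c2ccccc2OC)[CH2:9][C:3](=O)[O:8]1>>CC[C:4](c1ccccc1OC)=[O:8].O=[C:3]=[CH2:9]`

`CC[C@@:4]1(c2c(F)c(F)c(F)c(F)c2F)[CH2:9][C:3](=O)[O:8]1>>CC[C:4](c1c(F)c(F)c(F)c(F)c1F)=[O:8].O=[C:3]=[CH2:9]`

The two reactions shown share their class: either one, taken from left to right as drawn, is a [2+2] cycloreversion of a beta-lactone to a ketene and a carbonyl compound.

The 2-methoxyphenyl member and the pentafluorophenyl member start from the same four-membered lactone ring of three carbons and one oxygen. In that ring, O8 is bonded to the carbonyl carbon C3, C3 to the methylene carbon C9, C9 to C4, and C4 back to O8. C4 also carries an ethyl group and an aryl group. The left-hand side of each member is this one molecule. The right-hand side of each member is two molecules: a ketone, with C4 as its carbonyl carbon and O8 as its oxygen, and ketene, built from C9, C3 and the oxygen on C3. C9-C4 breaks and O8-C3 breaks, and with them the lactone ring is gone. C4-O8 rises to a double bond, and C9-C3 rises to a double bond. The one group changed is the aryl group. In the 2-methoxyphenyl member it is a benzene ring with a methoxy group on the ring carbon next to the one bonded to C4. In the pentafluorophenyl member it is a benzene ring with a fluorine on each of the five remaining ring carbons. On the left-hand side this group stands directly on C4, an atom whose bonds change. On the right-hand side it stands on that same atom, now the ketone carbon. The ketene holds no part of it and is one molecule common to both members.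

Lower means further towards the negative; at 1.0 kcal/mol or less apart, two reaction energies are too close to call; the reaction energies compared are electronic ones, for the gas phase; right-hand side less left-hand side, taken between the separate, relaxed molecules of the two sides: that is either member's reaction energy; the structures of reactants and products were optimised once, at B3LYP-D3(BJ)/def2-SVP, and both levels use them.

For the reaction energy at B3LYP-D3(BJ)/def2-SVP the calculation returns 28.5 kcal/mol for the 2-methoxyphenyl member and 28.8 kcal/mol for the pentafluorophenyl member, 0.3 kcal/mol from each other: no lower member is named.

The 2-methoxyphenyl member's reaction energy at B3LYP-D3(BJ)/def2-TZVP amounts to 23.2 kcal/mol, the pentafluorophenyl member's to 22.1 kcal/mol; the difference comes to 1.1 kcal/mol, and the lower value belongs to the pentafluorophenyl member.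

Run the pentafluorophenyl member's reaction forwards and the 2-methoxyphenyl member's backwards, on paper: the energy of that exchange is the pentafluorophenyl member's reaction energy less the 2-methoxyphenyl member's.

On going from B3LYP-D3(BJ)/def2-SVP to B3LYP-D3(BJ)/def2-TZVP the reaction energy of the 2-methoxyphenyl member shifts by -5.3 kcal/mol, the one of the pentafluorophenyl member by -6.7 kcal/mol; the difference was +0.3 kcal/mol and becomes -1.1 kcal/mol: a change of 1.4 kcal/mol.

For 170 counted pairs from 138 reactions of the class, one reaction energy shifts by 5.8 kcal/mol and a pair's difference by 0.3 kcal/mol (median sizes); in eight pairs out of ten the difference changes by 0.8 kcal/mol at most; ranking is possible at B3LYP-D3(BJ)/def2-SVP for 136 pairs: at B3LYP-D3(BJ)/def2-TZVP the ranking comes out the same in 131, opposite in none, too close to call in 5; the pairs counted for the class include this pair.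

On a further pair from this class, the difference at B3LYP-D3(BJ)/def2-SVP is kept as the estimate at B3LYP-D3(BJ)/def2-TZVP, with 0.8 kcal/mol either way covering eight cases out of ten; in 131 of the 136 ranked pairs the lower member stays the same; one reaction energy alone shifts by 5.8 kcal/mol in the median, at least double the 0.3 kcal/mol of a difference; whether either level is right in itself, these counts do not say.

Carried over unchanged, this pair's difference would be off by 1.4 kcal/mol, outside the 0.8 kcal/mol allowed; the call is too close at B3LYP-D3(BJ)/def2-SVP; at B3LYP-D3(BJ)/def2-TZVP the lower reaction energy belongs to the pentafluorophenyl member.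

How often such an estimate holds was counted on some computed cases of the class; for further cases it may hold less often.

With the geometries unchanged, a better level, ωB97M-V/def2-TZVP, gives reaction energies of +30.6 kcal/mol for the 2-methoxyphenyl member and +29.4 kcal/mol for the pentafluorophenyl member.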